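`Cl/[CH:5]=[CH:8]/[CH:6]=[CH2:3].CC(=O)OC[CH:7]=[O:2]`

Look at what both reactions share. The diene is the same, `[CH2:3]=[CH:6]/[CH:8]=[CH:5]/Cl`, with chlorine on C5 and a methylene end at C3, and each partner brings an aldehyde carbon, C7, doubly bonded to O2. Two bonds form, C5-C7 and C3-O2, so a six-membered ring closes. In the same step C7-O2, C5-C8 and C3-C6 drop to single bonds and C8-C6 rises to a double bond.

What differs? One group, the one on C7: the acetoxymethyl member starts from `CC(=O)OC[CH:7]=[O:2]`, the 2-chlorophenyl member from `O=Cc1ccccc1Cl`. That puts the change directly on an atom that gains a bond. What does this swap do to the barrier, and what differs at the transition state?

A word on the energies to begin with: unless something else is named, barriers are counted from the separated molecules and given in electronic energy, in the gas phase, at ωB97M-V/def2-TZVP//B3LYP-D3(BJ)/def2-SVP. In the calculation, from the 2-chlorophenyl member to the acetoxymethyl member the barrier in electronic energy above the separated molecules at ωB97M-V/def2-TZVP//B3LYP-D3(BJ)/def2-SVP in the gas phase goes down by 2.0 kcal/mol, from 25.8 kcal/mol to 23.8 kcal/mol.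

Now the transition states, and for these you need one convention: bond orders are Wiberg bond orders in the IAO basis and charges are IAO charges, at B3LYP-D3(BJ)/def2-SVP. Where does each one sit on the path? The transition state is central in both members. Take C5-C7, the bond that ends on the changed atom, and then C3-O2. How far have they come? The two members are about the same in the mean share of their change in bond order that the two forming bonds have made and the charge on C5, all at the transition state. How evenly do the forming bonds change? The acetoxymethyl member shows a synchronicity of 0.92 at the transition state of the acetoxymethyl member, the 2-chlorophenyl member a synchronicity of 0.87 at the transition state of the 2-chlorophenyl member.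

Next, the charges. On the carbon that holds the varied group you find C7 with a charge of 0.14 e at the transition state of the 2-chlorophenyl member and C7 with a charge of 0.16 e at the transition state of the acetoxymethyl member. At the methylene end of the diene the calculation places C3 with a charge of -0.10 e at the transition state of the 2-chlorophenyl member and C3 with a charge of -0.12 e at the transition state of the acetoxymethyl member.

Where does the step end? Each member ends in the new ring, and the reaction energy in electronic energy between the separate, relaxed molecules of the two sides at ωB97M-V/def2-TZVP//B3LYP-D3(BJ)/def2-SVP in the gas phase for the acetoxymethyl member, -28.7 kcal/mol, is lower than that for the 2-chlorophenyl member, -26.5 kcal/mol. You can set a second pair of barriers beside the first: the barrier in electronic energy above the separated molecules at B3LYP-D3(BJ)/def2-SVP in the gas phase for the 2-chlorophenyl member, 19.6 kcal/mol, is higher than that for the acetoxymethyl member, 16.8 kcal/mol.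

One atom remains, O2, the other end of the carbonyl group. The charge on O2 at the transition state of the acetoxymethyl member, -0.44 e, is more negative than that at the transition state of the 2-chlorophenyl member, -0.40 e. Does the charge on O2 go along with the barrier in this pair?

In this pair the lower barrier in electronic energy above the separated molecules at ωB97M-V/def2-TZVP//B3LYP-D3(BJ)/def2-SVP in the gas phase goes with the more negative charge on O2 at the transition state.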